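`c1csc([C:3]#[N+:9][O-:5])c1.C[C:2]#[CH:6]`

Let us begin with the ring of five atoms in which the bonds change, C3, N9, O5, C2 and C6, and write the whole step on the board: `c1csc([C:3]#[N+:9][O-:5])c1.C[C:2]#[CH:6]>>C[c:2]1[o:5][n:9][c:3](-c2cccs2)[cH:6]1`. As drawn, from left to right, this step is a 1,3-dipolar cycloaddition of a nitrile oxide to an alkyne.

Now we read the drawing. The molecule `[O-:5][N+:9]#[C:3]c1cccs1` brings C3, N9 and O5, in a row, and C3 carries the thiophene ring. The molecule `[CH:6]#[C:2]C` brings C2 and C6, joined to each other; C2 carries the methyl group and C6 its hydrogen. Two bonds form, C3-C6 and O5-C2, and these close the ring of `Cc1cc(-c2cccs2)no1`.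

Between the two ends of this step stands one saddle point, and we ask how high it is. What does that height mean, though? From which point on the path do we count it, and with which method? What happens to the number when we change either of these?

We fix our convention before we write any energy: unless the sentence names something else, read every energy as electronic energy at ωB97M-V/def2-TZVP on geometries from B3LYP-D3(BJ)/def2-SVP in the gas phase and every barrier as measured from the separated molecules. The step then carries a 14.2 kcal/mol barrier in electronic energy above the separated molecules at ωB97M-V/def2-TZVP//B3LYP-D3(BJ)/def2-SVP in the gas phase.

Now the starting point. The separated molecules are one possible zero. The minimum at the reactant end of the path is another, the complex of the two partners. Counted from that complex, the same saddle point carries an 18.4 kcal/mol barrier in electronic energy above the complex of the two partners at ωB97M-V/def2-TZVP//B3LYP-D3(BJ)/def2-SVP in the gas phase. How far apart do the two zeros lie with the method that built the geometries? Counted from the complex of the two partners the barrier in electronic energy at B3LYP-D3(BJ)/def2-SVP in the gas phase is 5.6 kcal/mol higher than counted from the separated molecules. The depth of the complex is no sharp number here: in a double-zeta basis close partners borrow each other's basis functions, and that lowers both the complex and the transition state by a few kcal/mol against the separated molecules.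

Next we leave the structures on the board as they are and change the method. The barrier in electronic energy above the separated molecules in the gas phase, always with the saddle point and the minima on both sides as optimised at B3LYP-D3(BJ)/def2-SVP, comes to 10.5 kcal/mol at B3LYP-D3(BJ)/def2-SVP, 17.3 kcal/mol at M06-2X/def2-TZVP, 12.2 kcal/mol at PBE0-D3(BJ)/def2-TZVP, 16.5 kcal/mol at ωB97X-D/def2-TZVP and 14.2 kcal/mol at ωB97M-V/def2-TZVP. Each of these can also be read as a step away from the method of the geometries. Going from B3LYP-D3(BJ)/def2-SVP to M06-2X/def2-TZVP//B3LYP-D3(BJ)/def2-SVP, in electronic energy in the gas phase, raises the barrier, counted from the separated molecules, by 6.8 kcal/mol. Going from B3LYP-D3(BJ)/def2-SVP to PBE0-D3(BJ)/def2-TZVP//B3LYP-D3(BJ)/def2-SVP, in electronic energy in the gas phase, raises the barrier, counted from the separated molecules, by 1.7 kcal/mol. Going from B3LYP-D3(BJ)/def2-SVP to ωB97X-D/def2-TZVP//B3LYP-D3(BJ)/def2-SVP, in electronic energy in the gas phase, raises the barrier, counted from the separated molecules, by 6.0 kcal/mol.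

What happens when we surround the molecules with a continuum? Going from the gas phase to a conductor-like polarizable continuum model of acetonitrile at B3LYP-D3(BJ)/def2-SVP, in electronic energy, raises the barrier, counted from the separated molecules, by 1.8 kcal/mol, and going from the gas phase to the SMD (solvation model based on density) continuum model of acetonitrile at B3LYP-D3(BJ)/def2-SVP, in electronic energy, raises the barrier, counted from the separated molecules, by 1.7 kcal/mol. For the other solvent on our board, going from the gas phase to the SMD (solvation model based on density) continuum model of toluene at B3LYP-D3(BJ)/def2-SVP, in electronic energy, raises the barrier, counted from the separated molecules, by 1.5 kcal/mol.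

Where does the step lead, once the ring has closed? The path shows a reaction energy of -75.7 kcal/mol in electronic energy between the minima at the two ends of the path at B3LYP-D3(BJ)/def2-SVP in the gas phase. It also shows a reaction energy of -82.0 kcal/mol in electronic energy between the minima at the two ends of the path at ωB97M-V/def2-TZVP//B3LYP-D3(BJ)/def2-SVP in the gas phase.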